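In `Fc1ccccc1[C:3]#[N+:5][S-:9].C[C:6]#[C:2]C=O>>C[c:6]1[c:3](-c2ccccc2F)[n:5][s:9][c:2]1C=O`, three groups sit at the carbons that react: a phenyl ring with a fluorine ortho to its point of attachment on C3, a methyl group on C6 and an aldehyde group on C2. The step drawn here, read from left to right, is a 1,3-dipolar cycloaddition of a nitrile sulfide to an alkyne. On the left stands the fluorophenyl partner, a chain of three atoms, C3, N5 and S9, attached to the ring through C3. C3-N5 is drawn as a triple bond. N5 carries a formal positive charge, and S9, at the end of the chain, carries a formal negative charge. The other molecule is a chain of four carbons with C6-C2 drawn as a triple bond in its middle. On the right stands one neutral molecule, an isothiazole, with a five-membered ring of three carbons, one nitrogen and one sulfur. Two bonds are new on this side: C3-C6, which joins the carbon of the nitrile sulfide to the alkyne carbon bearing the methyl group, and S9-C2, which joins the end sulfur to the alkyne carbon bearing the aldehyde group. Read round the ring, the atoms run S9, C2, C6, C3, N5 and back to S9. No link between two atoms is gone as drawn: C3-N5 and C6-C2 are both still there, each one a ring bond and no longer drawn as triple. The formal charges on N5 and S9 are absent from the product. Only the level of the energy changes: the geometries are those of B3LYP-D3(BJ)/def2-SVP; electronic energies in the gas phase are used throughout; reaction energies are differences between the separate, relaxed molecules of the two sides. This step's reaction energy is -79.6 kcal/mol at B3LYP-D3(BJ)/def2-SVP and -86.4 kcal/mol at ωB97M-V/def2-TZVP, a shift of -6.8 kcal/mol. Within the class, over 396 counted steps, the shift has a median of -6.5 kcal/mol, eight of ten from -8.3 kcal/mol to -4.7 kcal/mol; this step, one of those counted, lies inside that span. With a further step of this class in hand, its reaction energy at B3LYP-D3(BJ)/def2-SVP less 6.5 kcal/mol stands for the one at ωB97M-V/def2-TZVP, allowing 1.8 kcal/mol (how far the span above reaches from its median); the margin is on the shift between the two levels alone, not on how accurate either level is. On this step: -79.6 kcal/mol less 6.5 kcal/mol gives -86.1 kcal/mol, against -86.4 kcal/mol at ωB97M-V/def2-TZVP; the difference, 0.3 kcal/mol, is inside the margin.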